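`C/[N:8]=[CH:5]/[CH:4]=[C:7](/c1ccccc1F)[CH3:6]>>C[NH:8]/[CH:5]=[CH:4]\[C:7](c1ccccc1F)=[CH2:6]`

`C/[N:8]=[CH:5]/[CH:4]=[C:7](/c1cccc([N+](=O)[O-])c1)[CH3:6]>>C[NH:8]/[CH:5]=[CH:4]\[C:7](c1cccc([N+](=O)[O-])c1)=[CH2:6]`

Each of the two reactions drawn here, read from left to right, is a [1,5] sigmatropic shift of hydrogen from a methyl group, cis to the imine carbon and facing the lone pair of nitrogen, to the nitrogen of a 1-azadiene, giving a dienamine.

The single change between the two structures is the aryl ring on C7: a 2-fluorophenyl ring in the 2-fluorophenyl member, a 3-nitrophenyl ring in the 3-nitrophenyl member. In the 2-fluorophenyl member, the fluorine stands on the ring carbon adjacent to the one bonded to C7. In the 3-nitrophenyl member, one ring carbon lies between the carbon bearing the nitro group and the one bonded to C7. Every other atom is common to both reactants. N8 carries a methyl group and is double-bonded to C5, C5 is singly bonded to C4, and C4 is double-bonded to C7. Besides the aryl ring, C7 carries the methyl carbon C6, which holds the migrating hydrogen H6. In both members the H6-C6 bond breaks and the H6-N8 bond forms. Along the chain between these two ends, the C6-C7 bond rises to a double bond, the C7-C4 bond drops to a single bond, the C4-C5 bond rises to a double bond and the C5-N8 bond drops to a single bond. C7 neither gains nor loses a bond to hydrogen, but it is a chain atom directly bonded to C6, the carbon that gives up H6. The fluorine and the nitro group lie out on the ring, beyond C7. In each product, N8 bears the former H6 and its methyl group, C5 and C4 are joined by a double bond, and C6 is a methylene end.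

The geometries come from B3LYP-D3(BJ)/def2-SVP for both levels; no lower barrier is named where the two lie within 1.0 kcal/mol; electronic energy and the gas phase apply to every barrier here; for either member a barrier is the height above the reactant at its lowest located minimum. At B3LYP-D3(BJ)/def2-SVP the barrier is 25.8 kcal/mol for the 2-fluorophenyl member and 24.2 kcal/mol for the 3-nitrophenyl member; the gap is 1.6 kcal/mol, and the lower barrier is the 3-nitrophenyl member's. The 2-fluorophenyl member comes to a barrier of 28.7 kcal/mol at B3LYP-D3(BJ)/def2-TZVP, the 3-nitrophenyl member to one of 25.5 kcal/mol: the two lie 3.2 kcal/mol apart, and the 3-nitrophenyl member has the lower barrier. Going from B3LYP-D3(BJ)/def2-SVP to B3LYP-D3(BJ)/def2-TZVP, the barrier of the 2-fluorophenyl member moves by +2.9 kcal/mol, that of the 3-nitrophenyl member by +1.3 kcal/mol; with its sign, as the 3-nitrophenyl member's barrier less the 2-fluorophenyl member's, the gap reads -1.6 kcal/mol and then -3.2 kcal/mol: a move of 1.6 kcal/mol. Across 163 counted pairs of 135 reactions in this class, a single barrier moves by a median of 1.7 kcal/mol, the gap of a pair by a median of 0.3 kcal/mol, signs left aside; eight of ten gaps stay within 0.8 kcal/mol; where the gap is called at B3LYP-D3(BJ)/def2-SVP, in 91 pairs, the order holds at B3LYP-D3(BJ)/def2-TZVP in 82, turns in none and is too close to call in 9; the class's count takes in this pair too. For a further pair of this class, take the gap at B3LYP-D3(BJ)/def2-SVP as the estimate of the gap at B3LYP-D3(BJ)/def2-TZVP, usually to within 0.8 kcal/mol; against a gap's 0.3 kcal/mol, a barrier's own median move is 1.7 kcal/mol: twice as much or more; how true either level is lies outside these numbers. With 1.6 kcal/mol, the move of this pair's gap lies beyond the allowance of 0.8 kcal/mol; the order of the two holds, with the 3-nitrophenyl member the lower at B3LYP-D3(BJ)/def2-SVP as at B3LYP-D3(BJ)/def2-TZVP.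

How often such an estimate holds was counted on some computed cases of the class; for further cases it may hold less often.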